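The starting structures are the diene `C[C:2]([CH:7]=[CH2:9])=[CH2:6]` and the aldehyde `c1cc(C[CH:5]=[O:8])ccn1`. In the diene a methyl group sits on C2, one of the two inner carbons, and C2 also carries the methylene end C6. The other inner carbon, C7, bears one hydrogen and is joined to the methylene end C9, which has no substituent. In the aldehyde the carbonyl carbon C5 carries a hydrogen and a methylene group leading to a pyridine ring, and O8 is the carbonyl oxygen. Two bonds form on every path, and a six-membered ring containing O8 closes. The fork lies in which diene end meets which end of the carbonyl group. The para paths are drawn as `C[C:2]([CH:7]=[CH2:9])=[CH2:6].c1cc(C[CH:5]=[O:8])ccn1>>C[C:2]1=[CH:7][CH2:9][C@@H:5](Cc2ccncc2)[O:8][CH2:6]1`, and there C9-C5 and C6-O8 form. The meta paths are drawn as `C[C:2]([CH:7]=[CH2:9])=[CH2:6].c1cc(C[CH:5]=[O:8])ccn1>>C[C:2]1=[CH:7][CH2:9][O:8][C@@H:5](Cc2ccncc2)[CH2:6]1`, and there C6-C5 and C9-O8 form. On both kinds of path C2-C7 rises to a double bond, and C2-C6, C7-C9 and C5-O8 drop to single bonds. Each kind comes in two versions, which gives the exo para, endo para, exo meta and endo meta paths. At every transition state the reacting atoms form a ring of six atoms.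

One would expect the methyl group on C2 to push electron density into the diene and to make C6 the more nucleophilic terminus. The carbonyl carbon C5 should be the electrophilic end, and it should prefer C6. On the para paths C5 would meet the poorer terminus C9, and O8 would approach the electron-rich C6. Both para barriers should lie above both meta barriers. The forecaster judged that the pyridine ring would gain attractive contacts over the diene in the endo arrangement, and that endo would lie slightly below exo within each regiochemistry. The forecaster expected that the barriers would rise from endo meta through exo meta and endo para to exo para.

The level is ωB97M-V/def2-TZVP//B3LYP-D3(BJ)/def2-SVP in the gas phase, the energies are given in electronic energy and a barrier is counted from the separated molecules, unless something else is named. The blind forecast that the barriers would rise in the order the endo meta path, the exo meta path, the endo para path and the exo para path holds as far as the calculation tells them apart: in rising order of the barrier in electronic energy above the separated molecules at ωB97M-V/def2-TZVP//B3LYP-D3(BJ)/def2-SVP in the gas phase: the exo meta path, 23.5 kcal/mol, and the endo meta path, 24.0 kcal/mol, and the endo para path, 24.2 kcal/mol, about the same; the exo para path, 25.8 kcal/mol.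

The saddle points can now be followed one at a time. For the progress of the bonds, the bond orders are of Wiberg's kind, in the IAO basis, at B3LYP-D3(BJ)/def2-SVP. Across the set, the transition state is central in all four paths. The para side shows lengths of 2.05 Å for C9-C5 and 2.06 Å for C6-O8 at the transition state of the exo para path. By bond order, C9-C5 has made 47% of its change in bond order, and C6-O8 has made 35% of its change in bond order. Its partner has lengths of 2.01 Å for C9-C5 and 2.09 Å for C6-O8 at the transition state of the endo para path. Here C9-C5 has made 49% of its change in bond order, and C6-O8 has made 33% of its change in bond order. At the transition state of the endo para path, C9-C5 is further along than C6-O8.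

The meta side shows lengths of 2.03 Å for C6-C5 and 2.10 Å for C9-O8 at the transition state of the exo meta path. By bond order, C6-C5 has made 48% of its change in bond order, and C9-O8 has made 32% of its change in bond order. At the transition state of the exo meta path, C6-C5 is further along than C9-O8. The remaining saddle point has lengths of 2.03 Å for C6-C5 and 2.08 Å for C9-O8 at the transition state of the endo meta path. There C6-C5 has made 48% of its change in bond order, and C9-O8 has made 33% of its change in bond order.

The comparison of energies opens with the meta pair. The barrier in electronic energy above the separated molecules at ωB97M-V/def2-TZVP//B3LYP-D3(BJ)/def2-SVP in the gas phase of the endo meta path and that of the exo meta path lie 0.5 kcal/mol apart, which counts as about the same. The exo meta path and the endo meta path lie too close to name a winner. Across the fork, the barrier in electronic energy above the separated molecules at ωB97M-V/def2-TZVP//B3LYP-D3(BJ)/def2-SVP in the gas phase of the endo para path and that of the exo meta path lie 0.7 kcal/mol apart, which counts as about the same. The exo pair has a gap of its own: the barrier in electronic energy above the separated molecules at ωB97M-V/def2-TZVP//B3LYP-D3(BJ)/def2-SVP in the gas phase of the exo para path lies 2.3 kcal/mol above that of the exo meta path. The four paths span a range of 2.3 kcal/mol between the lowest and the highest value of the barrier in electronic energy above the separated molecules at ωB97M-V/def2-TZVP//B3LYP-D3(BJ)/def2-SVP in the gas phase in the series.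

A second set of energies belongs to the same saddle points. It includes a barrier of 19.3 kcal/mol in electronic energy above the separated molecules at B3LYP-D3(BJ)/def2-SVP in the gas phase on the exo para path. Beside it stands a barrier of 17.5 kcal/mol in electronic energy above the separated molecules at B3LYP-D3(BJ)/def2-SVP in the gas phase on the exo meta path. Then comes a barrier of 18.0 kcal/mol in electronic energy above the separated molecules at B3LYP-D3(BJ)/def2-SVP in the gas phase on the endo meta path. The set closes with a barrier of 17.3 kcal/mol in electronic energy above the separated molecules at B3LYP-D3(BJ)/def2-SVP in the gas phase on the endo para path.

The remaining question concerns the two sides of the reaction: in rising order of the reaction energy in electronic energy between the separate, relaxed molecules of the two sides at ωB97M-V/def2-TZVP//B3LYP-D3(BJ)/def2-SVP in the gas phase: the endo para path, -29.9 kcal/mol, and the exo para path, -29.9 kcal/mol, and the endo meta path, -29.8 kcal/mol, and the exo meta path, -29.7 kcal/mol, about the same.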